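The groups on and next to the reacting atoms can be read off the step as drawn, `C/[C:5](N)=[C:2](\O)[CH2:4][CH:7]=O>>C[C@@:5](N)([CH:7]=O)[C:2](O)=[CH2:4]`. Steps of two public data sets, computed anew, with the same pattern of forming, breaking and order-changing bonds between the same elements make up its class. In the reactant, C5 and C2 are the two ends of a carbon-carbon double bond. C5 carries a methyl group and an amino group and has no hydrogen. C2 carries a hydroxyl group and is joined to the methylene carbon C4. C4 has two hydrogens and one other carbon neighbour, C7. C7 is the carbon of an aldehyde group, with one hydrogen and a double bond to oxygen. The reactant is an unbranched chain of five carbons, with the amino and hydroxyl groups on neighbouring carbons and the aldehyde group at one end of the chain. Neither molecule as drawn contains a ring, and both sides of the step hold the same atoms. No hydrogen changes its atom, and the methyl, amino and hydroxyl groups keep their places. The atoms C4, C2 and C5 stay bonded in that sequence, while the aldehyde group, attached through C7, leaves one end of this unit and joins the other. C5-C7 forms and C4-C7 breaks. In the same step, C4-C2 rises to a double bond and C2-C5 drops to a single bond. At the saddle point the reacting atoms C2, C4, C7 and C5 form a ring of four atoms. In the product, C5 now bears four different groups, namely methyl, amino, the aldehyde group and C2, and it is drawn as a stereocentre of one defined configuration. C2 now bears the hydroxyl group and a double bond to C4, a terminal methylene carbon. Barriers from the minimum at the reactant end of the path, in electronic energy, in the gas phase, on geometries optimised at B3LYP-D3(BJ)/def2-SVP. Between B3LYP/def2-SVP and B3LYP-D3(BJ)/def2-SVP this step's barrier moves by -0.9 kcal/mol: from 53.7 kcal/mol to 52.8 kcal/mol. Its class, 808 steps computed alike, has a median of -0.4 kcal/mol for that change, with eight of ten from -1.4 kcal/mol to +0.4 kcal/mol: this step lies inside that span. Between B3LYP/def2-SVP and B3LYP-D3(BJ)/def2-SVP the class's median move is small, -0.4 kcal/mol: on a next step of this class computed alike it is the allowance that counts: 1.0 kcal/mol around the barrier at B3LYP/def2-SVP with the median added, as in eight of ten or more of these steps. This step's own sum, 53.3 kcal/mol, misses its barrier at B3LYP-D3(BJ)/def2-SVP by 0.5 kcal/mol: within the allowance; taken as it is, the barrier at B3LYP/def2-SVP misses that at B3LYP-D3(BJ)/def2-SVP by 0.9 kcal/mol; this step is one of the 808 steps counted.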